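`O=[N+]([O-])/[CH:5]=[CH:2]/[CH:3]=[CH2:4].CN(C)C(=O)C[CH:6]=[O:7]`

You asked: when the group on C5 of the diene is changed, what changes along with the barrier?

The ring in which the bonds change has six atoms, and the nitro member as drawn lets you walk round it: `O=[N+]([O-])/[CH:5]=[CH:2]/[CH:3]=[CH2:4].CN(C)C(=O)C[CH:6]=[O:7]>>CN(C)C(=O)C[C@@H:6]1[C@H:5]([N+](=O)[O-])[CH:2]=[CH:3][CH2:4][O:7]1`. Start at C5, go on through C2 and C3 to C4, cross to O7 of the aldehyde, step to C6, and return to C5. Two bonds form in every member: C5-C6 and C4-O7. No bond breaks as drawn. In the drawn structures, C6-O7 drops to a single bond, C5-C2 drops to a single bond, C3-C4 drops to a single bond, and C2-C3 rises to a double bond. Each new bond has one end on the diene and one on the aldehyde: C5 pairs with C6, and C4 pairs with O7.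

The aldehyde is the same in all six members, `CN(C)C(=O)C[CH:6]=[O:7]`, with its dimethylamide group joined through a methylene carbon to C6. What differs is the group on C5, and C4 stays a methylene end throughout. The dienes are `C=C/C=C/[N+](=O)[O-]` for nitro, `C=C/C=C/Br` for bromo, `C=C/C=C/C(F)(F)F` for trifluoromethyl, `C=CC=C` for hydrogen, `C=C/C=C/F` for fluoro and `C=C/C=C/Cl` for chloro.

Group them by the atom joined to C5. The fluoro, chloro and bromo members carry a halogen directly on it. The nitro member has nitrogen there, with two oxygens beyond it. The trifluoromethyl member has a carbon bearing three fluorines. The hydrogen member has a second hydrogen there, which makes C5 a methylene end like C4. In every member the group stands directly on one end of the new bond C5-C6, whereas C4 lies three bonds from C5 whichever way you go round the ring. In the product the group stands on the ring carbon between C6 and C2.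

Two questions are now open: how high is the barrier for each group, and which quantity changes with it from member to member?

Unless something else is named, an energy here is an electronic energy at ωB97M-V/def2-TZVP on geometries from B3LYP-D3(BJ)/def2-SVP in the gas phase and a barrier is counted from the separated molecules. The members are compared by their endo transition states, and the exo ones are left out. In the calculation, in rising order of the barrier in electronic energy above the separated molecules at ωB97M-V/def2-TZVP//B3LYP-D3(BJ)/def2-SVP in the gas phase: the nitro member, 22.1 kcal/mol; the fluoro member, 23.8 kcal/mol; the hydrogen member, 25.0 kcal/mol, and the bromo member, 25.1 kcal/mol, and the trifluoromethyl member, 25.2 kcal/mol, and the chloro member, 25.4 kcal/mol, about the same. Those values span a range of 3.3 kcal/mol between the lowest and the highest value of the barrier in electronic energy above the separated molecules at ωB97M-V/def2-TZVP//B3LYP-D3(BJ)/def2-SVP in the gas phase in the series.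

Does the reaction energy change along with that? Computed for each member, in rising order of the reaction energy in electronic energy between the separate, relaxed molecules of the two sides at ωB97M-V/def2-TZVP//B3LYP-D3(BJ)/def2-SVP in the gas phase: the bromo member, -31.7 kcal/mol; the chloro member, -30.5 kcal/mol, and the nitro member, -30.5 kcal/mol, and the fluoro member, -30.2 kcal/mol, and the trifluoromethyl member, -30.0 kcal/mol, about the same; the hydrogen member, -28.2 kcal/mol. Across the series the barrier in electronic energy above the separated molecules at ωB97M-V/def2-TZVP//B3LYP-D3(BJ)/def2-SVP in the gas phase shows no usable straight-line relation with the reaction energy in electronic energy between the separate, relaxed molecules of the two sides at ωB97M-V/def2-TZVP//B3LYP-D3(BJ)/def2-SVP in the gas phase.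

Next come the two new bonds. How far has each one come at the transition state? The bond orders are of Wiberg's kind, in the IAO basis and the charges are IAO charges, at B3LYP-D3(BJ)/def2-SVP. For the position on the path, the transition state is central in all six members. Start with nitrogen on C5: C5-C6 has made 44% of its change in bond order at the transition state of the nitro member, and C4-O7 has made 45% of its change in bond order. At the transition state of the nitro member, C4-O7 and C5-C6 are about equally far along. With fluorine on C5, C5-C6 has made 50% of its change in bond order at the transition state of the fluoro member, and C4-O7 has made 34% of its change in bond order. C5-C6 is further along than C4-O7 at the transition state of the fluoro member. With chlorine on C5, C5-C6 has made 46% of its change in bond order at the transition state of the chloro member, and C4-O7 has made 39% of its change in bond order. With bromine on C5, C5-C6 has made 46% of its change in bond order at the transition state of the bromo member, and C4-O7 has made 39% of its change in bond order. With the trifluoromethyl group on C5, C5-C6 has made 46% of its change in bond order at the transition state of the trifluoromethyl member, and C4-O7 has made 40% of its change in bond order. With hydrogen on C5, C5-C6 has made 48% of its change in bond order at the transition state of the hydrogen member, and C4-O7 has made 35% of its change in bond order.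

Now take one distance, that of the bond joining the methylene end of the diene to the oxygen of the aldehyde. In the optimised structures, in rising order of the length of C4-O7 at the transition state: the nitro member, 1.92 Å; the trifluoromethyl member, 1.98 Å, and the bromo member, 1.99 Å, and the chloro member, 1.99 Å, about the same; the hydrogen member, 2.05 Å; the fluoro member, 2.09 Å.

Does that distance go along with the barrier here?

Among the six members, in five of the nine pairs that differ in both, the lower barrier in electronic energy above the separated molecules at ωB97M-V/def2-TZVP//B3LYP-D3(BJ)/def2-SVP in the gas phase goes with the shorter C4-O7 distance at the transition state, in the other four with the longer: the two do not go one way together.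

Now the charge on C5, the atom that carries the varied group. In rising order of the charge on C5 at the transition state: the hydrogen member, -0.28 e; the trifluoromethyl member, -0.22 e, and the bromo member, -0.21 e, about the same; the chloro member, -0.16 e, and the nitro member, -0.14 e, about the same; the fluoro member, 0.14 e.

Does that charge go along with the barrier here?

Among the six members, in seven of the eight pairs that differ in both, the lower barrier in electronic energy above the separated molecules at ωB97M-V/def2-TZVP//B3LYP-D3(BJ)/def2-SVP in the gas phase goes with the more positive charge on C5 at the transition state, in the other one with the more negative; in one further pair the barrier differs though that charge does not.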